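`C[C@@]1(CO)C[C@@H:6]2[CH:1]=[N:3][C@@:9]1(C)[N:7]=[N:4]2>>C[C@@]1(CO)C[CH:6]=[CH:1][N:3]=[C:9]1C.[N:4]#[N:7]` and `CC1(C)C[C@H:6]2[CH:1]=[N:3][C@:9]1(C)[N:7]=[N:4]2>>CC1(C)C[CH:6]=[CH:1][N:3]=[C:9]1C.[N:4]#[N:7]`.

The pair shown is made of two reactions of a single class: each time, from left to right as drawn, a retro-Diels-Alder loss of dinitrogen from the bridged adduct of an azine and an alkene or allene.

One group is changed between the two drawings: the unlabelled quaternary ring carbon carries a methyl group and a hydroxymethyl group in the hydroxymethyl member, and two methyl groups in the methyl member. On the left-hand side of each reaction stands a bridged bicycle with C6 and C9 as bridgeheads. Three bridges of two atoms join them: C1 and N3, N4 and N7, and the quaternary carbon with its ring methylene. On the right-hand side stand dinitrogen and a six-membered ring that holds N3. The same changes apply to both members. C9-N7 and N4-C6 break. N7-N4 rises to a triple bond, and those two atoms make up the dinitrogen. C9-N3 rises to a double bond, C6-C1 rises to a double bond, and C1-N3 drops to a single bond. On both sides the changed group sits on the quaternary carbon, which is bonded directly to C9, and that places the group next to an atom whose bonds change. From C6 it stands further off, with the quaternary carbon and the ring methylene in between.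

One definition serves both members: right-hand side less left-hand side, taken between the separate, relaxed molecules of the two sides; two reaction energies within 1.0 kcal/mol of each other are too close to call; otherwise the more negative one is named as the lower; neither the kind of energy nor the medium changes: each number is an electronic reaction energy in the gas phase; the same structures, those optimised at B3LYP-D3(BJ)/def2-SVP, are used at both levels.

At B3LYP-D3(BJ)/def2-SVP the hydroxymethyl member shows a reaction energy of -28.5 kcal/mol, the methyl member one of -31.9 kcal/mol: the methyl member is lower in reaction energy by 3.4 kcal/mol.

At ωB97M-V/def2-TZVP, -32.8 kcal/mol is computed as the reaction energy of the hydroxymethyl member, -35.0 kcal/mol as that of the methyl member; the methyl member's reaction energy is the lower of the two, by 2.2 kcal/mol.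

The difference, the methyl member's reaction energy less the hydroxymethyl member's, is itself a reaction energy: that of a formal exchange, the methyl member's reaction run forwards and the hydroxymethyl member's run backwards.

The hydroxymethyl member's reaction energy shifts by -4.3 kcal/mol between B3LYP-D3(BJ)/def2-SVP and ωB97M-V/def2-TZVP; the methyl member's shifts by -3.1 kcal/mol; the difference was -3.4 kcal/mol and becomes -2.2 kcal/mol: a change of 1.2 kcal/mol.

From 385 reactions of this class 416 pairs were formed and counted: the median sizes are 3.1 kcal/mol for the shift of a reaction energy and 0.2 kcal/mol for the change of a difference; in eight pairs out of ten the change stays at 0.5 kcal/mol or less; a lower member is named at B3LYP-D3(BJ)/def2-SVP in 191 pairs; at ωB97M-V/def2-TZVP that member stays lower in 168, gives way in none, and the call is too close in 23; this pair was itself counted for the class.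

Looking ahead to the next pair of this class, estimate the difference at ωB97M-V/def2-TZVP by the one at B3LYP-D3(BJ)/def2-SVP; eight times out of ten the two lie within 0.5 kcal/mol; in 168 of the 191 ranked pairs the lower member stays the same; for a single reaction energy the median shift is 3.1 kcal/mol: at least twice a difference's 0.2 kcal/mol; whether either level is right in itself, these counts do not say.

In this pair the difference changes by 1.2 kcal/mol, outside the rule's 0.5 kcal/mol; and the methyl member keeps the lower reaction energy from B3LYP-D3(BJ)/def2-SVP to ωB97M-V/def2-TZVP.

How often such an estimate holds was counted on some computed cases of the class; for further cases it may hold less often.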